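In the reaction `c1ccc([N+:7](=[CH2:3])[O-:2])cc1.COC(=O)O[CH:9]=[CH2:8]>>COC(=O)O[C@@H:9]1[CH2:3][N:7](c2ccccc2)[O:2][CH2:8]1`, a phenyl ring sits on N7 of the first reactant. N7 carries a formal positive charge; it is double-bonded to the methylene carbon C3 and single-bonded to O2, which carries the formal negative charge. C3 bears two hydrogens and no other group. In the second reactant the double bond joins C9 to C8. C9 bears one hydrogen and the methoxycarbonyloxy group, attached through an oxygen atom, whereas C8 is a bare methylene end. The step drawn here, read from left to right, is a 1,3-dipolar cycloaddition of a nitrone to an alkene. Two bonds form in the drawing: C3-C9 and O2-C8. C3-N7 drops to a single bond, and C9-C8 drops to a single bond. The product contains a five-membered ring of three carbons, one nitrogen and one oxygen. Going round it from N7, the atoms are C3, C9, C8 and O2, and O2 is bonded to N7. The substituted carbon C9 therefore stands between C3 and C8. The phenyl ring stays on N7, the methoxycarbonyloxy group stays on C9, and neither formal charge remains. C9 is drawn as a stereocentre with a defined configuration.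

To follow these bonds along the path, two conventions are needed. The level is B3LYP-D3(BJ)/def2-SVP in the gas phase, the energies are given in electronic energy and a barrier is counted from the complex of the two partners, unless something else is named. The bond orders are of Wiberg's kind, in the IAO basis and the charges are IAO charges. In the calculation, the path runs in one stage. The two distances to watch are C3-C9 and O2-C8. At 3% of the stretch of the path in which the bonds change, the electronic energy at B3LYP-D3(BJ)/def2-SVP in the gas phase is 5.4 kcal/mol above the complex of the two partners, with C3-C9 at 2.71 Å (bond order 0.06), O2-C8 at 2.59 Å (0.06). Where on the path does the transition state lie? 49% of the stretch of the path in which the bonds change lies before the transition state. There the reacting atoms form a ring of five atoms, and this path is the exo one, with the methoxycarbonyloxy group as the reference group. How high is the barrier? The computed path has a barrier that comes to 13.6 kcal/mol above the complex of the two partners, in electronic energy at B3LYP-D3(BJ)/def2-SVP in the gas phase. Beside it stands a barrier that comes to 17.0 kcal/mol above the complex of the two partners, in electronic energy at ωB97M-V/def2-TZVP//B3LYP-D3(BJ)/def2-SVP in the gas phase. How far have the two forming bonds changed at the transition state? The two forming bonds have made 38% of their change in bond order at the transition state, on average: by that measure (under 40% early, over 60% late) it is early; where it lies on the way, in per cent of the stretch, is another measure. The atoms to look at next are again C3 and C9, with O2 and C8. At 50% of the stretch of the path in which the bonds change, the electronic energy at B3LYP-D3(BJ)/def2-SVP in the gas phase is 13.6 kcal/mol above the complex of the two partners, with C3-C9 at 2.14 Å (bond order 0.41), O2-C8 at 2.12 Å (0.36). The path goes on beyond the point at 50% of that stretch: the energy there is still 40.6 kcal/mol above the minimum at the product end of the path. The calculation gives a -27.0 kcal/mol reaction energy between the minima at the two ends of the path, in electronic energy at B3LYP-D3(BJ)/def2-SVP in the gas phase.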